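`COC[S@@:2](=O)[O:6][CH2:4][C:3]#[CH:1]>>COC[S@:2](=O)([CH:1]=[C:3]=[CH2:4])=[O:6]`

`O=[S@:2](c1ccc(Cl)cc1)[O:6][CH2:4][C:3]#[CH:1]>>O=[S@@:2](c1ccc(Cl)cc1)([CH:1]=[C:3]=[CH2:4])=[O:6]`

Read from left to right, both reactions drawn here are of one class: each is a [2,3] rearrangement of a propargyl sulfinate to an allenyl sulfone.

In the methoxymethyl member and the 4-chlorophenyl member alike, the reacting skeleton is one and the same: a three-carbon propargyl chain with a terminal alkyne between C1 and C3 and a methylene carbon at C4, which is joined through O6 to the sulfinyl sulfur S2. S2 also bears a doubly bonded oxygen that stands outside the reacting atoms. In one step, the new bond C1-S2 forms between the alkyne terminus and sulfur, and C4-O6 breaks. The reacting atoms S2, O6, C4, C3 and C1 form a ring of five atoms at the transition state. As drawn, C3-C4 rises to a double bond, O6-S2 rises to a double bond, and C1-C3 goes from a triple to a double bond. The one group that differs sits directly on S2, an atom that gains a bond. The methoxymethyl member carries a methoxymethyl group there, attached through its methylene carbon; the 4-chlorophenyl member carries a benzene ring, attached through the carbon opposite the chlorine. Each product is an allenyl sulfone, with the allene running from C1 through C3 to C4 and the varied group still on S2.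

Which barrier is the lower is said only for gaps over 1.0 kcal/mol; one set of geometries, from B3LYP-D3(BJ)/def2-SVP, serves both levels; the barriers are told in electronic energy, in the gas phase; a barrier means, for both members, the height above the reactant at its lowest located minimum. The methoxymethyl member comes to a barrier of 34.1 kcal/mol at B3LYP-D3(BJ)/def2-SVP, the 4-chlorophenyl member to one of 32.5 kcal/mol; the 4-chlorophenyl member's is the lower by 1.6 kcal/mol. At B3LYP-D3(BJ)/def2-TZVP the barrier is 26.5 kcal/mol for the methoxymethyl member and 26.7 kcal/mol for the 4-chlorophenyl member; the gap, 0.2 kcal/mol, is too close to call. From B3LYP-D3(BJ)/def2-SVP to B3LYP-D3(BJ)/def2-TZVP the methoxymethyl member's barrier moves by -7.6 kcal/mol and the 4-chlorophenyl member's by -5.8 kcal/mol; the 4-chlorophenyl member's barrier less the methoxymethyl member's makes a gap of -1.6 kcal/mol before the change and of +0.2 kcal/mol after, a move of 1.8 kcal/mol. For the 39 pairs counted in this class, which 33 reactions make up, a single barrier moves by a median of 6.1 kcal/mol, the gap of a pair by a median of 0.4 kcal/mol, signs left aside; eight of ten gaps keep within 1.0 kcal/mol; where the gap is called at B3LYP-D3(BJ)/def2-SVP, in 13 pairs, the order holds at B3LYP-D3(BJ)/def2-TZVP in 7, turns in none and is too close to call in 6; the count holds this pair too. For a further pair of this class, the estimate of the gap at B3LYP-D3(BJ)/def2-TZVP is the gap at B3LYP-D3(BJ)/def2-SVP, to within 1.0 kcal/mol in eight cases of ten; a single barrier is another matter: its median move, 6.1 kcal/mol, is at least twice the gap's, 0.4 kcal/mol; these numbers leave aside how near either level comes to the truth. With 1.8 kcal/mol, the move of this pair's gap lies beyond the 1.0 kcal/mol that eight of ten keep; the pair's order, called at B3LYP-D3(BJ)/def2-SVP, comes too close to call at B3LYP-D3(BJ)/def2-TZVP.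

How often such an estimate holds was counted on some computed cases of the class; for further cases it may hold less often.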